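`C[C@:6]1(c2cccc(C#N)c2)[CH:9]=[CH:3][O:5]1`

Bonds to make and break, by label: O5-C6 breaks, O5-C3 rises to a double bond, C9-C6 rises to a double bond, and C3-C9 drops to a single bond. All four changes belong to one step, and no other bond on the drawing changes. The whole reaction, labelled: `C[C@:6]1(c2cccc(C#N)c2)[CH:9]=[CH:3][O:5]1>>C/[C:6](c1cccc(C#N)c1)=[CH:9]/[CH:3]=[O:5]`.

The starting material is `C[C@]1(c2cccc(C#N)c2)C=CO1`. It is a neutral molecule built on a four-membered ring of one oxygen and three carbons, with one double bond in the ring. With labels it reads `C[C@:6]1(c2cccc(C#N)c2)[CH:9]=[CH:3][O:5]1`. Going round the ring: O5 is bonded to C3, C3 carries a hydrogen and is double-bonded to C9, C9 carries a hydrogen and is singly bonded to C6, and C6 is singly bonded to O5.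

All the substitution sits on C6. It carries a methyl group and a cyanophenyl group, and with O5 and C9 as its ring neighbours that makes four different groups, so C6 is a stereocentre, drawn with one configuration. C3 and C9 bear a hydrogen each and no other group. The cyano group stands meta to the ring carbon bonded to C6.

The product is `C/C(=C/C=O)c1cccc(C#N)c1`, labelled `C/[C:6](c1cccc(C#N)c1)=[CH:9]/[CH:3]=[O:5]`. It is an isomer of the starting material: no atom joins or leaves. The ring is gone, and the four labelled atoms now form an open chain running O5, C3, C9, C6. O5 is the aldehyde oxygen and C3, still with its hydrogen, the aldehyde carbon. C9 keeps its hydrogen and links C3 to C6. C6 has three neighbours in the product and is no longer a stereocentre. Its methyl group and its cyanophenyl group both stay on it, so they end up together at the chain end, on the alkene carbon, and the cyano group stays meta on the aryl ring.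

As drawn, this reaction is a four-electron ring opening of a 2H-oxete; a card of that class is counted over 30 such reactions that we have computed ourselves, each with a path that joins its two ends; all of them are computed here along the path that forms the new stereogenic double bond in the (Z) form, and have an aryl or hetaryl group as their varied group. The level is ωB97M-V/def2-TZVP//B3LYP-D3(BJ)/def2-SVP in the gas phase, the energies are electronic, and a barrier counts from the minimum at the reactant end of the path. From 26.4 kcal/mol to 31.3 kcal/mol run the middle eight tenths of the card's barriers; the median of all is 29.4 kcal/mol. As an estimate for a member left out, the median of the others has a mean absolute error of 1.8 kcal/mol; for 53% of the members it lies within two kcal/mol. Left out in its turn, this reaction is given 29.5 kcal/mol. Its calculated barrier is 26.7 kcal/mol. Among the card's barriers this one lies inside the span that holds eight of ten. The estimate missed by 2.8 kcal/mol, too high; that is larger than the card's mean error of 1.8 kcal/mol. At the saddle point, O5-C6 measures 2.04 Å to 2.08 Å in eight of ten of the card's reactions, 2.06 Å by the card's estimate and 2.07 Å in the calculation. Judged by how far the bond changes have come, the transition state is central.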